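As drawn in `C[C:5]1([OH:9])CCC[CH2:3]1>>C[C:5](CCC[CH3:3])=[O:9]`, C5 carries a methyl group and the hydroxyl group made up of O9 and H9, and the methylene carbon C3 stands next to it in the ring. What changes in this step is this: a carbon-hydrogen bond forms, a carbon-carbon bond breaks, a hydrogen-oxygen bond breaks and a carbon-oxygen single bond becomes a double bond; the class of this step holds steps that start from one molecule, taken from two public data sets and computed anew, that share one pattern of such changes with it. The class takes in which changing bonds share an atom and leaves out all else in a structure; in size the members go up to 10 non-hydrogen atoms.

The reactant `C[C:5]1([OH:9])CCC[CH2:3]1` is a tertiary alcohol on a five-membered carbon ring, made up of C5, C3 and three other methylene groups. C5 bears no hydrogen: its four neighbours are the methyl carbon, O9, C3 and the ring methylene on its other side. C3 bears two hydrogens, and its bonds to carbon go to C5 and to one methylene group of the ring. O9 is bonded to C5 and to H9 alone. Between these atoms the O9-H9 bond breaks and the new C3-H9 bond forms, which puts the hydroxyl hydrogen on the ring carbon C3. In the same step the C5-C3 bond breaks, which opens the ring. The C5-O9 bond rises to a double bond. In the product `[CH3:3]CCC[C:5](C)=[O:9]`, an open-chain ketone, C5 is the carbonyl carbon, and C3, with the former H9 as its third hydrogen, is the methyl end of a straight chain of four carbon atoms on C5. At the saddle point C3, H9, O9 and C5 form a ring of four atoms.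

In this class one molecule passes through the saddle point; level, geometries and harmonic frequencies: B3LYP-D3(BJ)/def2-SVP, gas phase; both barriers count from the minimum at the reactant end of the path. To the electronic barrier is added the change in zero-point energy, the energy that a molecule's vibrations keep even at absolute zero. -4.6 kcal/mol: that is the correction of this step, whose barrier is 77.1 kcal/mol in electronic energy and 72.5 kcal/mol with zero-point energy. Counted over 191 of the class's steps, the correction has a median of -4.9 kcal/mol; the middle four fifths reach from -5.7 kcal/mol to -3.9 kcal/mol; the step told here lies inside that range. With 4.9 kcal/mol taken off, the electronic barrier met the barrier with zero-point energy within 1.0 kcal/mol in at least four of five counted steps; the same serves for a further step of the class. Applied here the rule yields 72.2 kcal/mol, the calculation 72.5 kcal/mol; that leaves 0.3 kcal/mol, which is inside the margin.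

How often such an estimate holds was counted on some computed cases of the class; for further cases it may hold less often.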